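Bonds to make and break, read off `Fc1cccc([C:3](=[CH2:6])/[CH:5]=[CH:9]\[CH:10]=[CH:11]/[CH3:7])c1>>Fc1cccc(/[C:3]([CH3:6])=[CH:5]/[CH:9]=[CH:10]\[CH:11]=[CH2:7])c1`: H7-C6 forms and H7-C7 breaks. As drawn, from left to right, this step is a [1,7]-sigmatropic hydrogen shift.

Reading along the chain of `[CH2:6]=[C:3](/[CH:5]=[CH:9]\[CH:10]=[CH:11]/[CH3:7])c1cccc(F)c1`, seven carbons run C6, C3, C5, C9, C10, C11, C7. C3-C6, C9-C5 and C11-C10 are drawn double, and C5-C3, C10-C9 and C7-C11 are drawn single. That is an open-chain triene with a methyl group at one end and a methylene at the other. Both reacting carbons are chain ends: C7 is the methyl carbon and carries H7 plus two further hydrogens, and C6 is the methylene carbon with its two hydrogens. C3, the neighbour of C6, carries a meta-fluorophenyl group, and that ring takes no part in the bond changes. C5, C9, C10 and C11 each bear one hydrogen and nothing else. C9-C5 and C11-C10 are both drawn cis.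

H7 leaves C7 and arrives on C6, and the double bonds shift along the chain. C3-C6, C9-C5 and C11-C10 each drop to a single bond. C5-C3, C10-C9 and C7-C11 each rise to a double bond.

What is new in `[CH2:7]=[CH:11]/[CH:10]=[CH:9]\[CH:5]=[C:3](/[CH3:6])c1cccc(F)c1`: C6 is now a methyl carbon on C3, C7 is now a terminal methylene, and C3 holds the aryl group and that methyl group on its double bond to C5, with the aryl group drawn trans to C9. C10-C9 is drawn cis.

The geometries come from B3LYP-D3(BJ)/def2-SVP; the barriers, electronic energies in the gas phase, count from the reactant at its lowest located minimum. This step's barrier is 20.9 kcal/mol at B3LYP/def2-SVP and 19.8 kcal/mol at B3LYP-D3(BJ)/def2-SVP: it moves by -1.1 kcal/mol. Of its class 151 steps are computed alike: for them that move has a median of -2.3 kcal/mol, and eight of ten lie between -5.0 kcal/mol and -0.9 kcal/mol: this step lies inside that span. A next step of this class computed alike: its barrier at B3LYP/def2-SVP plus the class's median, give or take 2.7 kcal/mol, is what to expect at B3LYP-D3(BJ)/def2-SVP: it held in eight of ten or more of these steps. This step's own sum, 18.6 kcal/mol, misses its barrier at B3LYP-D3(BJ)/def2-SVP by 1.2 kcal/mol: within the allowance.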